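The bonds to be made and broken are read from `COB(OC)[C@@H]1C[C@@H:2]2[C:4](=O)[O:9][C@H:5]1[CH:7]=[CH:3]2>>O=[C:4]=[O:9].COB(OC)[C@@H]1C[CH:2]=[CH:3][CH:7]=[CH:5]1`: C2-C4 and C5-O9 break, and every other change is one of bond order. As drawn, from left to right, this step is a retro-Diels-Alder loss of carbon dioxide from the bicyclic adduct of a 2-pyrone and an alkene. The reactant `COB(OC)[C@@H]1C[C@H:2]2[CH:3]=[CH:7][C@@H:5]1[O:9][C:4]2=O` is a bicyclic lactone whose bridgeheads, C2 and C5, each carry one hydrogen and are joined by three bridges of two atoms each. One bridge is the lactone unit, in which C4 bears the carbonyl oxygen and is bonded to O9. The second is the alkene of C3 and C7. The third is a saturated pair: a methylene carbon on C2 and, on C5, a carbon that bears a hydrogen and a dimethoxyboryl group. C4 and O9 leave as carbon dioxide, `O=[C:4]=[O:9]`, in which O9-C4 rises to a double bond. In the carbocycle `COB(OC)[C@H]1[CH:5]=[CH:7][CH:3]=[CH:2]C1`, C2-C3 and C7-C5 each rise to a double bond and C3-C7 drops to a single bond. That product is a six-membered ring, and its boron-bearing carbon stands between the methylene carbon and C5. One level serves throughout, B3LYP-D3(BJ)/def2-SVP, and the energies are electronic; the geometries are those optimised in the gas phase, and a solvent model enters by single-point energies on them; each barrier stands above the reactant at its lowest located minimum. This step's barrier stands at 30.7 kcal/mol in the gas phase and at 29.4 kcal/mol in a conductor-like polarizable continuum model of toluene: the change of medium shifts the barrier by -1.3 kcal/mol. With 400 steps of this class counted, the median shift of the barrier is -0.9 kcal/mol; eight of ten lie between -1.2 kcal/mol and -0.3 kcal/mol; this step, itself counted, lies below that span. Where a further step of this class comes in, the barrier in the gas phase less 0.9 kcal/mol serves as the estimate of the one in the conductor-like model of toluene; the margin that goes with the estimate is 0.6 kcal/mol (so far does the span reach from its median); the margin is as wide as the shift scatters in the class and says nothing of a model's accuracy; with 0.6 kcal/mol of margin on 0.9 kcal/mol, eight cases of ten share the sign of the shift, while its size runs from -1.2 kcal/mol to -0.3 kcal/mol. On the present step 30.7 kcal/mol less 0.9 kcal/mol comes out at 29.8 kcal/mol, while the conductor-like model of toluene gives 29.4 kcal/mol, and that leaves 0.4 kcal/mol, inside the margin; with nothing taken off the gap would be 1.3 kcal/mol; a step past the span's end nearer the median may still be inside the margin, which goes by the longer side. On the same geometries the more reliable ωB97M-V/def2-TZVP gives this step a gas-phase barrier of 38.0 kcal/mol.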